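`C[C:3](C)=[S+:7][O-:6].CC(=O)O[C:8]1=[CH:9]CCC1`

Two methyl groups sit on C3, and an acetate group sits on C8, in this reaction: `C[C:3](C)=[S+:7][O-:6].CC(=O)O[C:8]1=[CH:9]CCC1>>CC(=O)O[C@:8]12CCC[C@H:9]1[O:6][S:7][C:3]2(C)C`. The step drawn here, read from left to right, is a 1,3-dipolar cycloaddition of a sulfine (a thiocarbonyl oxide) to an alkene. The ring that holds the reacting double bond sits under the dipole's middle atom, and the group on that ring's reacting carbon points away from that atom. On the left stand two molecules. One is the sulfine: C3 is double-bonded to S7, which bears a formal plus charge, and S7 is joined to O6, which bears a formal minus charge. The other is a cyclopentene with C8 double-bonded to C9; the acetate is tied to C8 through its single-bonded oxygen, and C9 carries one hydrogen. On the right stands one neutral molecule with two fused five-membered rings: the all-carbon ring and a new ring of C3, S7, O6, C9 and C8, the two sharing C8 and C9. Two bonds form: C3-C8 joins the carbon with the two methyl groups to the carbon with the acetate, and O6-C9 joins the oxygen to the carbon with the hydrogen. C3-S7 drops to a single bond, and C8-C9 drops to a single bond. In the product S7 has two neighbours, C3 and O6, and neither S7 nor O6 carries a formal charge. C8 and C9 are drawn with defined stereochemistry. The two levels differ in how the energy is computed, not in the structures: the geometries are those of B3LYP-D3(BJ)/def2-SVP; the comparison is of electronic energies in the gas phase; each reaction energy is taken between the separate, relaxed molecules of the two sides. At B3LYP/def2-SVP this step's reaction energy is -26.9 kcal/mol; at B3LYP-D3(BJ)/def2-SVP it is -39.5 kcal/mol; that is a shift of -12.6 kcal/mol. Over 512 counted steps of this class, the shift has its median at -9.6 kcal/mol; -11.6 kcal/mol to -7.4 kcal/mol holds eight of ten; this step, not one of those counted, lies under that span. For a further step in this class, the estimate of the reaction energy at B3LYP-D3(BJ)/def2-SVP is the value at B3LYP/def2-SVP less 9.6 kcal/mol, allowing 2.2 kcal/mol, that span's farthest reach from its median; what the margin covers is the shift's spread among the counted steps, not the error of either level. This step by the rule: -26.9 kcal/mol less 9.6 kcal/mol comes to -36.5 kcal/mol, against -39.5 kcal/mol at B3LYP-D3(BJ)/def2-SVP, 3.0 kcal/mol away, outside the margin. A basis as small as def2-SVP describes oxidised sulfur poorly. On the same geometries the more reliable ωB97M-V/def2-TZVP gives this step a reaction energy of -33.0 kcal/mol.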